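What has to be made and what has to be broken when `CC/[CH:7]=[CH:5]/C(=[OH+])[C:9](Cl)=[CH2:1]>>CC[C@H:7]1[CH2:1][C+:9](Cl)C(O)=[CH:5]1` runs from left to right?

The step drawn here, read from left to right, is a Nazarov cyclisation.

One bond has to be made, C1-C7, and no bond breaks. C1-C9 drops to a single bond, and C5-C7 drops to a single bond. To see where these bonds lie, read the reactant along its backbone. It is an open chain of five carbons: C1, C9, a carbon that carries oxygen and has no label, C5 and C7. The molecule is a cation. Its positive charge is drawn on the oxygen, which bears one hydrogen and is double-bonded to the unlabelled carbon. That carbon stands between two carbon-carbon double bonds, C1-C9 on one side and C5-C7 on the other. C1 is a methylene end with two hydrogens. C9 bears chlorine and has no hydrogen. C5 bears one hydrogen. C7 bears one hydrogen and the ethyl group, which is drawn trans to the unlabelled carbon across C5-C7. The two ends of the chain, C1 and C7, are the atoms that join.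

In the product, the new C1-C7 bond closes a five-membered ring of C1, C7, C5, the oxygen-bearing carbon and C9. C7 is now a stereocentre. The positive charge is drawn on C9, which keeps its chlorine, and the oxygen is a hydroxyl group. The one double bond of the ring runs from C5 to the oxygen-bearing carbon.

Counted from the reactant at its lowest located minimum: electronic energies, gas phase, geometries from B3LYP-D3(BJ)/def2-SVP throughout. This step's barrier reads 22.4 kcal/mol at B3LYP-D3(BJ)/def2-SVP and 21.2 kcal/mol at B3LYP-D3(BJ)/def2-TZVP, a move by -1.2 kcal/mol. Its class, 133 steps computed alike, has a median of -0.4 kcal/mol for that change, with eight of ten from -1.4 kcal/mol to +0.2 kcal/mol: this step lies inside that span. A small median move, -0.4 kcal/mol: what counts on a next step of this class computed alike is the allowance, 1.0 kcal/mol around the barrier at B3LYP-D3(BJ)/def2-SVP with the median added: it held in eight of ten or more of these steps. For this step the sum is 22.0 kcal/mol and the barrier at B3LYP-D3(BJ)/def2-TZVP 21.2 kcal/mol: 0.8 kcal/mol apart, within the allowance; taken as it is, the barrier at B3LYP-D3(BJ)/def2-SVP misses that at B3LYP-D3(BJ)/def2-TZVP by 1.2 kcal/mol; this step is itself among the 133 steps counted.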